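Which bonds have to be made and broken in `CO[C:7](=[O:9])[CH2:5][Si:1](C)(C)C>>CO[C:7]([O:9][Si:1](C)(C)C)=[CH2:5]`? Si1-O9 has to form and Si1-C5 has to break. As drawn, from left to right, this step is a 1,3-shift of a silyl group from carbon to oxygen.

What is the starting molecule? It is an ester, `CO[C:7](=[O:9])[CH2:5][Si:1](C)(C)C`. C7 is the carbonyl carbon: it carries a double bond to O9, a single bond to the oxygen of the methoxy group and a single bond to C5. C5 is a methylene carbon with two hydrogens, and it links C7 to Si1. Si1 bears three methyl groups, and its fourth bond goes to C5.

Which atoms form the reacting chain? Four of them do, in the order Si1, C5, C7, O9. The silicon stands on one end of the three-atom unit C5, C7, O9, and the oxygen at the other end is the atom that receives it. C7 lies between the two.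

What stays as it was? The methoxy group stays on C7, the three methyl groups stay on Si1, and the two hydrogens stay on C5. Nothing enters and nothing leaves, so the two structures are isomers. Both are drawn neutral, and neither contains a ring.

What is new in the product? It is a silyl ketene acetal, `[CH2:5]=[C:7](OC)[O:9][Si:1](C)(C)C`. C5-C7 rises to a double bond and C7-O9 drops to a single bond. C5 is now a methylene end, C7 bears two oxygens, and O9 links C7 to the trimethylsilyl group.

Gas phase, electronic energies, barriers from the reactant at its lowest located minimum; the geometries come from B3LYP-D3(BJ)/def2-SVP. At B3LYP/def2-SVP this step's barrier is 40.8 kcal/mol, at B3LYP-D3(BJ)/def2-SVP 40.7 kcal/mol: a move by -0.1 kcal/mol. Among the 118 steps of its class computed alike the median move is +1.0 kcal/mol; between -0.1 kcal/mol and +1.7 kcal/mol lie eight of ten: this step lies at the lower edge of that span. In eight of ten or more of these steps the class's median, added to the barrier at B3LYP/def2-SVP, gave the barrier at B3LYP-D3(BJ)/def2-SVP to within 1.1 kcal/mol: on a next step of the class computed alike allow for that much. For this step too the sum came within the allowance: 41.8 kcal/mol, 1.1 kcal/mol from its barrier at B3LYP-D3(BJ)/def2-SVP; taken as it is, the barrier at B3LYP/def2-SVP misses that at B3LYP-D3(BJ)/def2-SVP by 0.1 kcal/mol; this step is itself among the 118 steps counted.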